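The reactant `C[C@@H:2]1[CH2:7][C:4](C[Si](C)(C)C)=[N:1]1` is a four-membered ring that holds one nitrogen and three carbons. C2, bonded to N1, carries a methyl group and one hydrogen and is the stereocentre as drawn. C7 is a ring methylene group between C2 and C4. C4 is joined to N1 by the double bond and carries a methylene group linked to a trimethylsilyl group, so the silicon stands one carbon away from the ring. The step as drawn is `C[Si](C)(C)C[C:4]1=[N:1][C@H:2](C)[CH2:7]1>>C[Si](C)(C)C[C:4](=[CH2:7])/[N:1]=[CH:2]\C`. Reading the two sides atom by atom, C7-C2 breaks and the ring is gone. C7-C4 rises to a double bond, N1-C2 rises to a double bond, and C4-N1 drops to a single bond. The product is an open chain in which C7 is a methylene end, C4 keeps the silicon-bearing group and C2 keeps the methyl group. As drawn, from left to right, this step is a four-electron ring opening of a 1-azetine.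

Two questions remain open once the structures have been read. How high is the barrier to this change, and how far does that number differ from level to level? And what energy separates the two sides at each level? The saddle point and the minima on both sides were optimised at B3LYP-D3(BJ)/def2-SVP in gas phase, and each other level below is a single point on those structures. The level is B3LYP-D3(BJ)/def2-SVP in the gas phase and the energies are given in electronic energy, unless something else is named; a barrier is counted from the reactant at its lowest located minimum.

The shifts come before the barriers, beginning with the dispersion term. At B3LYP-D3(BJ)/def2-SVP, in electronic energy, the D3(BJ) dispersion term moves the barrier, counted from the reactant at its lowest located minimum, by 0.3 kcal/mol, which counts as about the same. A change of basis set comes next. In electronic energy in the gas phase, the change from B3LYP-D3(BJ)/def2-SVP to B3LYP-D3(BJ)/6-31G(d)//B3LYP-D3(BJ)/def2-SVP moves the barrier, counted from the reactant at its lowest located minimum, by 0.7 kcal/mol, which counts as about the same. Another functional follows, with that same basis set. In electronic energy in the gas phase, the change from B3LYP-D3(BJ)/def2-SVP to M06-2X/6-31G(d)//B3LYP-D3(BJ)/def2-SVP raises the barrier, counted from the reactant at its lowest located minimum, by 4.8 kcal/mol. The last two levels share a third functional and differ in basis set. In electronic energy in the gas phase, the change from B3LYP-D3(BJ)/def2-SVP to ωB97X-D/6-311+G(d,p)//B3LYP-D3(BJ)/def2-SVP raises the barrier, counted from the reactant at its lowest located minimum, by 5.3 kcal/mol. The second of that pair remains. In electronic energy in the gas phase, the change from B3LYP-D3(BJ)/def2-SVP to ωB97X-D/def2-TZVP//B3LYP-D3(BJ)/def2-SVP raises the barrier, counted from the reactant at its lowest located minimum, by 5.1 kcal/mol. What, then, are the barriers themselves? Keeping the structures of the saddle point and of the minima on both sides as B3LYP-D3(BJ)/def2-SVP gave them, the barrier in electronic energy above the reactant at its lowest located minimum in the gas phase is 38.2 kcal/mol at B3LYP-D3(BJ)/def2-SVP, 38.5 kcal/mol at B3LYP/def2-SVP, 38.8 kcal/mol at B3LYP-D3(BJ)/6-31G(d), 43.0 kcal/mol at M06-2X/6-31G(d), 43.5 kcal/mol at ωB97X-D/6-311+G(d,p) and 43.3 kcal/mol at ωB97X-D/def2-TZVP.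

Now the energy between the two sides of the step, in the same order of levels. The geometry's own level comes with a reaction energy in electronic energy between the separate, relaxed molecules of the two sides at B3LYP-D3(BJ)/def2-SVP in the gas phase that comes to -3.3 kcal/mol. Next stands a reaction energy in electronic energy between the separate, relaxed molecules of the two sides at B3LYP/def2-SVP//B3LYP-D3(BJ)/def2-SVP in the gas phase that comes to -2.7 kcal/mol. The change of basis set brings a reaction energy in electronic energy between the separate, relaxed molecules of the two sides at B3LYP-D3(BJ)/6-31G(d)//B3LYP-D3(BJ)/def2-SVP in the gas phase that comes to -2.1 kcal/mol. Another functional gives a reaction energy in electronic energy between the separate, relaxed molecules of the two sides at M06-2X/6-31G(d)//B3LYP-D3(BJ)/def2-SVP in the gas phase that comes to 1.0 kcal/mol. The final pair has a reaction energy in electronic energy between the separate, relaxed molecules of the two sides at ωB97X-D/6-311+G(d,p)//B3LYP-D3(BJ)/def2-SVP in the gas phase that comes to 2.1 kcal/mol and a reaction energy in electronic energy between the separate, relaxed molecules of the two sides at ωB97X-D/def2-TZVP//B3LYP-D3(BJ)/def2-SVP in the gas phase that comes to 1.5 kcal/mol.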